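`C[S@@:1](=O)[O:2][CH2:5][C:8](C(=O)C(F)(F)F)=[CH2:6]`

C6-S1 has to be made and C5-O2 has to be broken in `C[S@@:1](=O)[O:2][CH2:5][C:8](C(=O)C(F)(F)F)=[CH2:6]>>C[S@:1](=O)([CH2:6][C:8](C(=O)C(F)(F)F)=[CH2:5])=[O:2]`. As drawn, from left to right, this step is a [2,3] rearrangement of an allyl sulfinate to an allyl sulfone. The reactant is a sulfinate ester: S1 carries a methyl group, a terminal oxo oxygen and O2, and O2 links it to the methylene carbon C5. C5 is bonded to C8, the inner alkene carbon, whose double bond runs out to the terminal methylene C6. C8 also carries a ketone carbonyl, and the carbonyl carbon bears a trifluoromethyl group. C5 and C6 each bear two hydrogens, and neither has any other substituent. S1 is a stereocentre as drawn in the reactant. The reacting atoms S1, O2, C5, C8 and C6 form a ring of five atoms at the saddle point. In the product, a sulfone, S1 bears the methyl group, two oxo oxygens and C6. O2-S1 rises to a double bond, C6-C8 drops to a single bond and C8-C5 rises to a double bond. C5 is now the terminal methylene of the alkene, and C6 is the methylene link between S1 and C8. The geometries come from B3LYP-D3(BJ)/def2-SVP; the barriers, electronic energies in the gas phase, count from the reactant at its lowest located minimum. From B3LYP-D3(BJ)/def2-SVP to ωB97M-V/def2-TZVP this step's barrier goes from 30.3 kcal/mol to 26.1 kcal/mol: by -4.2 kcal/mol. Eight of ten of the 38 steps of its class computed alike show a move between -0.4 kcal/mol and +1.3 kcal/mol, with a median of +0.7 kcal/mol: this step lies under the lower end of that span. A median move of +0.7 kcal/mol is less than the scatter around it: the allowance counts for more than the median; take the barrier at B3LYP-D3(BJ)/def2-SVP of a next step computed alike and add the median of its class; the barrier at ωB97M-V/def2-TZVP should lie within 1.1 kcal/mol of that: it held in eight of ten or more of these steps. With nothing added this step's barriers at B3LYP-D3(BJ)/def2-SVP and at ωB97M-V/def2-TZVP lie 4.2 kcal/mol apart; with the median added the sum reads 31.0 kcal/mol and misses by 4.9 kcal/mol: outside the allowance; here the barrier at B3LYP-D3(BJ)/def2-SVP taken as it is lies nearer than the sum. The 38 steps counted do not include this step.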